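In `C[N:8]=[C:6]=[N:2]C.COc1cccc([C:7](=[O:5])[OH:10])c1>>COc1cccc([C:7]([O:5]/[C:6]([NH:8]C)=[N:2]\C)=[O:10])c1` the bonds to be made are N8-H10 and C6-O5, and the bond to be broken is O10-H10. As drawn, from left to right, this step is an addition of a carboxylic acid to a carbodiimide over a ring of six, giving the O-acylisourea. The carbodiimide `C[N:8]=[C:6]=[N:2]C` has C6 as its central carbon, double-bonded on one side to N8 and on the other to N2, and each of these two nitrogens carries one methyl group. The acid `COc1cccc([C:7](=[O:5])[OH:10])c1` is a benzoic acid with a methoxy group meta to the carboxyl group. In that carboxyl group, C7 is joined to a carbon of the benzene ring, to O5 by a double bond and to O10 by a single bond, and O10 carries H10. The oxygen that binds C6 is O5, the carbonyl oxygen of the acid as drawn, and H10 passes from O10 to N8. O5-C7 drops to a single bond, and C7-O10 rises to a double bond. N8-C6 drops to a single bond, and N8 ends with three neighbours: C6, the former H10 and its methyl group. In the product `C/[N:2]=[C:6](/[NH:8]C)[O:5][C:7](=[O:10])c1cccc(OC)c1`, C6 has O5, N8 and N2 as its three neighbours and carries no hydrogen, and O5 links C6 to C7. Nothing was optimised in a solvent model: the gas-phase geometries are kept, and the energy in such a model is computed on them as they are; barriers are told in electronic energy, at B3LYP-D3(BJ)/def2-SVP; every barrier is taken from the separated molecules. For this step the calculation gives a barrier of 3.0 kcal/mol in a conductor-like polarizable continuum model of acetonitrile and of 4.0 kcal/mol in the SMD (solvation model based on density) continuum model of acetonitrile; that makes a shift of +1.0 kcal/mol. Taking the 47 counted steps of the class together, a median shift of +0.9 kcal/mol is found, and a span of +0.6 kcal/mol to +1.2 kcal/mol for eight of ten; this step belongs to those counted and lies within that span. As for a further step of this class, the barrier in the conductor-like model of acetonitrile plus 0.9 kcal/mol serves as the estimate of the one in the SMD model of acetonitrile; the margin on that is 0.3 kcal/mol, the span's greatest distance from the median; the margin speaks of the shift alone and leaves open whether either model is right. Worked through for this step, 3.0 kcal/mol plus 0.9 kcal/mol equals 3.9 kcal/mol, and the calculation in the SMD model of acetonitrile has 4.0 kcal/mol, so that 0.1 kcal/mol lies between the two, inside the margin; the barrier in the conductor-like model of acetonitrile, left as it is, lies 1.0 kcal/mol from the value computed in the SMD model of acetonitrile. On the same geometries the more reliable ωB97M-V/def2-TZVP puts this step's gas-phase barrier 5.8 kcal/mol higher than B3LYP-D3(BJ)/def2-SVP does.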